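`C[CH2:3][O:9][C@@H:6](C)[O:5]N`

Two bonds have to break and one has to form in this step. C3-O9 breaks, C6-O5 breaks, and C3-O5 forms, while C6-O9 rises to a double bond. The starting molecule is `C[CH2:3][O:9][C@@H:6](C)[O:5]N`. In it the carbon C6 carries a methyl group, a hydrogen and two oxygen atoms. One of them, O9, bears the ethyl group through the methylene carbon C3. The other, O5, bears the amino group. The whole change reads `C[CH2:3][O:9][C@@H:6](C)[O:5]N>>C[CH:6]=[O:9].C[CH2:3][O:5]N`. The ethyl group therefore passes from one oxygen on C6 to the other, and the molecule falls into two fragments: `C[CH:6]=[O:9]`, which keeps C6 and O9, and `C[CH2:3][O:5]N`, in which C3 is bound to O5.

At the saddle point the reacting atoms C3, O9, C6 and O5 form a ring of four atoms. The structures of that saddle point and of the minima on both sides of it were optimised at B3LYP-D3(BJ)/def2-SVP in the gas phase. Every other level discussed below is a single point on those structures.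

What remains open is a matter of numbers. How high does the saddle point lie above the reactant? By how much does that height differ when the same structures are evaluated at another level? And what does the dispersion term contribute to it? A convention is needed before any of this can be addressed: what follows is electronic energy at B3LYP-D3(BJ)/def2-SVP in the gas phase wherever nothing else is named, with each barrier counted from the minimum at the reactant end of the path.

The differences are taken up before the heights. The dispersion term comes at the start, where the comparison stays within one basis set: at B3LYP-D3(BJ)/def2-SVP, in electronic energy, the D3(BJ) dispersion term lowers the barrier, counted from the minimum at the reactant end of the path, by 1.2 kcal/mol. Next is the change to the M06-2X level, for which the calculation finds that, in electronic energy in the gas phase, the change from B3LYP-D3(BJ)/def2-SVP to M06-2X/def2-TZVP//B3LYP-D3(BJ)/def2-SVP raises the barrier, counted from the minimum at the reactant end of the path, by 8.6 kcal/mol. For the ωB97M-V level the corresponding statement is that, in electronic energy in the gas phase, the change from B3LYP-D3(BJ)/def2-SVP to ωB97M-V/def2-TZVP//B3LYP-D3(BJ)/def2-SVP raises the barrier, counted from the minimum at the reactant end of the path, by 3.9 kcal/mol.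

These statements concern four levels and this one saddle point, and they offer no ground for choosing among the levels. With that limitation stated, the heights themselves can be set side by side in the same order: keeping the structures of the saddle point and of the minima on both sides as B3LYP-D3(BJ)/def2-SVP gave them, the barrier in electronic energy above the minimum at the reactant end of the path in the gas phase is 65.5 kcal/mol at B3LYP-D3(BJ)/def2-SVP, 66.7 kcal/mol at B3LYP/def2-SVP, 74.1 kcal/mol at M06-2X/def2-TZVP and 69.4 kcal/mol at ωB97M-V/def2-TZVP.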